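What happens to the bonds in `O=[C:4]1[CH2:2][C@@:1](c2ccccc2)(c2ccoc2)[O:5]1>>O=[C:4]=[CH2:2].c1ccc([C:1](c2ccoc2)=[O:5])cc1`, and how high is the barrier for that step?

Good question, and we can take it slowly. C2-C1 breaks and O5-C4 breaks, and those are the two bonds that are lost. Nothing new is made between atoms that stand apart: the other two changes happen at pairs of atoms that are bonded already.

Start from the reactant, `O=[C:4]1[CH2:2][C@@:1](c2ccccc2)(c2ccoc2)[O:5]1`. It is a lactone with a four-membered ring. Going round that ring, C1 is bonded to C2, C2 to C4, C4 to O5, and O5 back to C1. C4 is the carbonyl carbon, with its oxygen outside the ring, and C2 is a methylene. C1 holds a phenyl ring and a furan ring, and with four different groups on it, it is a stereocentre.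

Now make the two cuts and count bonds. C2 and C4 have each lost one bond, and the pair makes that up with a second bond between them: C2-C4 rises to a double bond. C1 and O5 have each lost one bond as well, and C1-O5 rises to a double bond. C4 ends with two double bonds, one to C2 and one to its own oxygen. One molecule has become two: the ketene `C=C=O` and the ketone `O=C(c1ccccc1)c1ccoc1`. The drawn structures tell us this much, and for the height of the barrier we turn to the calculation.

Each number in a solvent rests on single points at the gas-phase geometries, in electronic energy at B3LYP-D3(BJ)/def2-SVP, and is set against the gas phase; the barrier is counted from the minimum at the reactant end of the path; up to 0.5 kcal/mol counts as about the same. The calculation finds for this ring cleavage a barrier of 40.9 kcal/mol in the gas phase. The phenyl ring and the furan ring stay on C1 in the lactone and in the ketone alike. The conductor-like model lowers the barrier by 1.0 kcal/mol in acetonitrile and lowers it by 0.4 kcal/mol in toluene: the second counts as about the same as in the gas phase. The oxygen outside the ring stays on C4 and ends as the oxygen of the ketene. SMD lowers the barrier by 0.3 kcal/mol in acetonitrile and raises it by 0.1 kcal/mol in toluene: both count as about the same as in the gas phase. The methylene at C2 keeps both of its hydrogens and ends as the terminal carbon of the ketene. The two continuum models part most for acetonitrile: SMD gives a barrier 0.7 kcal/mol higher than the conductor-like model. O5, the ring oxygen, ends as the oxygen of the ketone, on C1, which is a carbonyl carbon there. The charges are IAO charges. The labelled atoms are C1, the carbon bearing the phenyl and furan rings, C2, the methylene carbon, C4, the carbonyl carbon, and O5, the ring oxygen; at them C2-C1 breaks, O5-C4 breaks, C2-C4 rises to a double bond and C1-O5 rises to a double bond. Signs aside, the labelled atoms bear 0.11 e more charge at the transition state than at the reactant end of the path. In every 100 steps computed alike whose labelled atoms bear over 0.10 e more charge, signs aside, at the transition state, acetonitrile in the conductor-like model lowers the barrier in 62, raises it in 17 and leaves it about the same in 21: this step belongs to the 62 with the lower barrier; in SMD acetonitrile leaves this step's barrier about the same. On the same geometries the more reliable ωB97M-V/def2-TZVP gives this step a gas-phase barrier of 50.1 kcal/mol.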